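Look at the left side of `C[C@H:7]1[CH:5]=[C:1](c2ccc([N+](=O)[O-])cc2)[CH2:2][C:4]1=[O:9]>>C/[CH:7]=[CH:5]/[C:1](c1ccc([N+](=O)[O-])cc1)=[CH2:2].[C-:4]#[O+:9]` and start with the carbonyl. C4 is a ketone carbon with O9 on it, and its two neighbours in the ring are C7 and C2. C7 carries a methyl group and one hydrogen, and it is the one stereocentre in the molecule. C2 is a plain methylene. Next to them sit the two alkene carbons: C5 bears one hydrogen and is joined to C7, and C1 bears the para-nitrophenyl group and is joined to C2. Count round and the ring has five carbons. The alkene and the ketone are kept apart by C7 and C2, so the two groups are not conjugated with each other.

The right side shows what leaves. C4 and O9 go off as carbon monoxide, and what remains is an open diene of four carbons, C7, C5, C1 and C2, with the methyl group on one end and the aryl group on an inner carbon. One molecule goes in and two come out. To get there, C7-C4 breaks and C2-C4 breaks. Nothing new is joined: every other change is a change of bond order. Along the chain, C7-C5 rises to a double bond, C1-C2 rises to a double bond, and C5-C1 drops to a single bond. At the departing carbon, C4-O9 rises to a triple bond. The stereocentre at C7 is gone in the product, where the C7-C5 double bond is drawn trans, with the methyl group and C1 on opposite sides. How much energy does it take to pull carbon monoxide out of this ring?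

Each number in a solvent rests on single points at the gas-phase geometries, in electronic energy at B3LYP-D3(BJ)/def2-SVP, and is set against the gas phase; the barrier is counted from the minimum at the reactant end of the path; up to 0.5 kcal/mol counts as about the same. The calculation gives this extrusion a barrier of 52.4 kcal/mol in the gas phase. For acetonitrile, the conductor-like model raises the barrier by 2.4 kcal/mol; SMD raises it by 3.9 kcal/mol. For toluene, the conductor-like model raises the barrier by 1.3 kcal/mol; SMD raises it by 2.8 kcal/mol. In the conductor-like model the barrier comes out 1.1 kcal/mol higher in acetonitrile than in toluene. Charges are IAO charges. As drawn, the labelled atoms are the ring carbons C7, C5, C1, C2 and C4 with the carbonyl oxygen O9: C7-C4 breaks, C2-C4 breaks, C7-C5 rises to a double bond, C1-C2 rises to a double bond, C5-C1 drops to a single bond and C4-O9 rises to a triple bond. At the transition state the labelled atoms bear 0.38 e less charge, signs aside, than at the reactant end of the path. Take 100 steps computed alike whose labelled atoms bear over 0.10 e less charge, signs aside, at the transition state: acetonitrile in the conductor-like model lowers the barrier in 31 of them, leaves it about the same in 36 and raises it in 33; this step is among the 33 with the higher barrier; in SMD acetonitrile raises this step's barrier.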